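We write the step on the board: `c1c(ccc(CNC(=O)c2n(nc([c:6]2[Cl:7])C2CC2)C)c1)C(C)(C)C.[c:4]1([O-:5])ccccc1>>C1C(C1)c1[c:6]([O:5][c:4]2ccccc2)c(n(n1)C)C(NCc1ccc(C(C)(C)C)cc1)=O.[Cl-:7]`. The forecaster thought that C6 was a poor electrophile because it was the most electron-rich position of a pi-excessive ring. As drawn, the step is an attack by an anionic nucleophile on an aromatic carbon that carries a halogen. The forecaster reasoned that charge arriving on attack could not spread well onto the ring nitrogens. It reasoned that real help would come only from the neighbouring amide carbonyl and from the inductive pull of the chlorine and the ring nitrogens. With so little stabilisation, the forecaster expected no deep addition intermediate. It pictured a single concerted displacement, with oxygen arriving as chloride left.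

Then the forecaster turned to the energy. The forecaster argued that a bare phenoxide in the gas phase would bind tightly to the amide hydrogen, so the reference minimum would lie deep. It reasoned that this binding would have to be weakened or reoriented to bring the oxygen over the ring face. It allowed that the amide hydrogen might help the departing chloride or the incoming oxygen. It judged phenoxide to be a delocalized, fairly weak nucleophile. The forecaster inferred its barrier from these points.

For the geometry, the forecaster reasoned that a poorly activated ring would call for a fairly advanced transition state. It expected the carbon-oxygen bond to be well formed and the carbon-chlorine bond to be clearly stretched.

Now we go to the calculation. Both energies and geometries were produced by a neural network potential, OrbMol v2. Gas-phase electronic energy is meant, measured from the complex of both partners.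

How high is this step? The computation yields a 33.9 kcal/mol barrier. The blind forecast of 31.0 kcal/mol for the barrier ended up 2.9 kcal/mol too low. Over the whole step we have a -19.2 kcal/mol reaction energy between the minima at either end, the products staying together as one complex. Only one starting conformer and arrangement of the partners was followed.

Back to the drawing, which we read plainly: O5 bears the negative charge, C6 bears Cl7, C6-O5 forms and C6-Cl7 breaks. GFN2-xTB yielded charges and Wiberg bond orders. Around C6 and O5 the calculation reports a bond order of 0.48 for C6-O5 in the transition state, a bond order of 0.84 for C6-Cl7 and a bond order of 1.20 for C4-O5.

We take the chlorine side next. Here we read C6-Cl7 measuring 1.72 Å at the path's start. Against that stands C6-Cl7 measuring 1.82 Å in the transition state. The forecast of 2.15 Å for C6-Cl7 ended up 0.33 Å too long.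

Now the oxygen side. We set down C6-O5 measuring 1.37 Å at the path's end. Opposite it we write C6-O5 measuring 1.78 Å at the saddle point. The guess of 1.82 Å for C6-O5 was 0.04 Å too long. The potential approximates ωB97M-V with def2-TZVPD. The energy of the saddle point was lowered by three tenths of a kcal/mol, to match DFT on similar steps. The drawing leaves out a hydrogen bond from a hydrogen on nitrogen of the substrate to O5, present at the start.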